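Notes to self on this cycloaddition. Start from the drawings. The diene is `[CH2:4]=[CH:2][CH:1]=[CH2:9]`: four carbons, two methylene ends C4 and C9, inner carbons C2 and C1, no substituents at all. The other partner is `COC(=O)[C:8](SC)=[CH2:3]`. Its double bond runs between C3, a bare methylene, and C8, which carries both the methyl ester group and the methylthio group. All the substitution sits on one carbon of one partner.

What has to happen to reach `COC(=O)[C@@:8]1(SC)[CH2:9][CH:1]=[CH:2][CH2:4][CH2:3]1`? C4-C3 forms and C9-C8 forms. C4-C2 drops to a single bond, C1-C9 drops to a single bond, and C3-C8 drops to a single bond. C2-C1 rises to a double bond. The product as drawn is a cyclohexene, with C8 now a quaternary stereocentre that keeps the ester and the thioether.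

At the saddle point the reacting atoms form a ring of six atoms; the diene is s-cis and the approach is endo. The saddle point and the minima on both sides were optimised at B3LYP-D3(BJ)/def2-SVP in the gas phase; each other level below is a single point on those structures.

Questions to keep open while reading on. How high is the barrier at the level that gave the structures? What number does each other level attach to the same step? By how much does each differ from the starting value?

Convention before any number: energies are given in electronic energy at B3LYP-D3(BJ)/def2-SVP in the gas phase, unless something else is named, and a barrier is counted from the separated molecules.

For the level of the optimisation itself, the calculation finds a barrier in electronic energy above the separated molecules at B3LYP-D3(BJ)/def2-SVP in the gas phase that comes to 9.5 kcal/mol. The product side comes with a reaction energy of -47.9 kcal/mol in electronic energy between the separate, relaxed molecules of the two sides at B3LYP-D3(BJ)/def2-SVP in the gas phase.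

Next level by name, the single points yield a barrier in electronic energy above the separated molecules at B3LYP/def2-SVP//B3LYP-D3(BJ)/def2-SVP in the gas phase that comes to 20.4 kcal/mol. As for the shift, set against B3LYP-D3(BJ)/def2-SVP, B3LYP/def2-SVP//B3LYP-D3(BJ)/def2-SVP raises the barrier, counted from the separated molecules, by 10.8 kcal/mol, both in electronic energy in the gas phase. Alongside it stands a reaction energy of -37.8 kcal/mol in electronic energy between the separate, relaxed molecules of the two sides at B3LYP/def2-SVP//B3LYP-D3(BJ)/def2-SVP in the gas phase.

Then the remaining level, for which the computed result is a barrier in electronic energy above the separated molecules at M06-2X/def2-TZVP//B3LYP-D3(BJ)/def2-SVP in the gas phase that comes to 15.4 kcal/mol. For product formation it has a reaction energy of -46.2 kcal/mol in electronic energy between the separate, relaxed molecules of the two sides at M06-2X/def2-TZVP//B3LYP-D3(BJ)/def2-SVP in the gas phase. As for its shift, set against B3LYP-D3(BJ)/def2-SVP, M06-2X/def2-TZVP//B3LYP-D3(BJ)/def2-SVP raises the barrier, counted from the separated molecules, by 5.8 kcal/mol, both in electronic energy in the gas phase.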